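Look with me at the groups on the reacting atoms of this reaction: `C[N-:5][N+:7]#[C:8]c1ccc(F)cc1.COC[C:6]#[CH:3]>>COC[c:6]1[c:8](-c2ccc(F)cc2)[n:7][n:5](C)[cH:3]1`. The step drawn here, read from left to right, is a 1,3-dipolar cycloaddition of a nitrile imine to an alkyne. What do you see on the left? The first molecule, `C[N-:5][N+:7]#[C:8]c1ccc(F)cc1`, is the nitrile imine: a chain of C8, N7 and N5, with a triple bond between C8 and N7, a formal positive charge on N7 and a formal negative charge on N5. A methyl group sits on N5, and a phenyl ring with a fluorine para to its point of attachment sits on C8. And the second molecule? That is the alkyne `[CH:3]#[C:6]COC`, with C6 and C3 joined by a triple bond. C3 carries one hydrogen, and C6 carries a methoxymethyl group, whose ether oxygen stands one carbon away from C6. What do you find on the right? One neutral molecule, `COC[c:6]1[cH:3][n:5](C)[n:7][c:8]1-c1ccc(F)cc1`, a pyrazole. Its ring has five atoms. Which bonds are new? C8-C6 forms, joining the carbon that bears the fluorophenyl ring to the carbon that bears the methoxymethyl group. N5-C3 forms, joining the methylated nitrogen to the carbon that bears the hydrogen. And which bonds are gone? No pair of atoms bonded on the left is parted on the right, yet the carbon-nitrogen triple bond and the carbon-carbon triple bond are gone: each of these atom pairs is drawn as a ring bond in the product. The formal charges on N5 and N7 are gone as well. Both levels are run on one set of geometries, from B3LYP-D3(BJ)/def2-SVP; reaction energies are differences between the separate, relaxed molecules of the two sides; electronic energies in the gas phase are used throughout. At M06-2X/def2-TZVP this step's reaction energy is -111.8 kcal/mol; at ωB97M-V/def2-TZVP it is -115.8 kcal/mol; that is a shift of -4.0 kcal/mol. Among the 384 steps counted for this class, the shift has its median at -4.0 kcal/mol; -5.1 kcal/mol to -3.1 kcal/mol holds eight of ten; this step is among those counted and lies inside that span. On a further step of the class, its reaction energy at M06-2X/def2-TZVP less 4.0 kcal/mol stands for the one at ωB97M-V/def2-TZVP, usually to within 1.1 kcal/mol (how far that span reaches from its median); the margin is on the shift between the two levels alone, not on how accurate either level is. Worked on this step, -111.8 kcal/mol less 4.0 kcal/mol makes -115.8 kcal/mol: the value at ωB97M-V/def2-TZVP, to the tenth.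

How often such an estimate holds was counted on some computed cases of the class; for further cases it may hold less often.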